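Which bonds change in `[BH3-:8][NH3+:6].CC(C)[N:3]=[C:1](C)C>>[BH2:8][NH2:6].CC(C)[NH:3][CH:1](C)C`, and how high is the barrier of this step?

H6-N3 and H8-C1 have to be made, and H6-N6 and B8-H8 have to be broken. The step drawn here, read from left to right, is a transfer of two hydrogens from an amine borane to an imine. The amine borane `[BH3-:8][NH3+:6]` has boron B8 bonded to nitrogen N6, with three hydrogens on each atom, H8 among those on B8 and H6 among those on N6; as drawn, B8 carries a formal negative charge and N6 a formal positive charge. The imine `C[C:1](C)=[N:3]C(C)C` has a double bond between N3 and C1. N3 bears an isopropyl group, and C1 bears two methyl groups. C1-N3 drops to a single bond. The products are `[BH2:8][NH2:6]`, with two hydrogens each on B8 and N6 and no formal charges, and the amine `CC(C)[NH:3][CH:1](C)C`, where C1 now bears the former H8 and N3 bears the former H6.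

Both barriers are electronic energies in the gas phase, counted from the separated molecules, on geometries from B3LYP-D3(BJ)/def2-SVP. The barrier of this step: 4.6 kcal/mol at B3LYP-D3(BJ)/def2-SVP; 11.8 kcal/mol at ωB97M-V/def2-TZVP; the move, +7.2 kcal/mol. That move has a median of +7.3 kcal/mol in its class (73 steps computed alike) and runs from +6.9 kcal/mol to +8.7 kcal/mol in eight of ten: this step lies inside that span. With the median of the class added, the barrier at B3LYP-D3(BJ)/def2-SVP met the one at ωB97M-V/def2-TZVP within 1.4 kcal/mol in eight of ten or more of the counted steps; the same sum and allowance serve for a next step computed alike. Left as it stands, this step's 4.6 kcal/mol at B3LYP-D3(BJ)/def2-SVP lies 7.2 kcal/mol from its barrier at ωB97M-V/def2-TZVP; once the median is added the distance is 0.1 kcal/mol (the sum: 11.9 kcal/mol): within the allowance. This step is one of the 73 steps counted.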